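In `C[CH:4]([OH:6])[CH2:1][O:7]O>>C[CH:4]([O:7]O)[CH2:1][OH:6]`, the bonds C4-O7 and C1-O6 have to form, and the bonds C4-O6 and C1-O7 have to break. The steps classed with this one are steps that start from one molecule, taken from two public data sets and computed anew; they share one pattern of bonds with it: two carbon-oxygen bonds form and two carbon-oxygen bonds break. Membership goes by the changing bonds and by which of them share an atom, not by what else the molecule bears; the largest member has 9 non-hydrogen atoms.

What is the reactant? It is an open-chain molecule of three carbons that carries a hydroxyl group and a hydroperoxy group, one on each of two neighbouring carbons.

What sits at the reacting carbons? C4 is the middle carbon of the chain: it bears a methyl group, one hydrogen and the hydroxyl oxygen O6, and it is bonded to C1. C1 is a methylene end, with two hydrogens and O7.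

What sits at the reacting oxygens? O6 bears one hydrogen and is bonded to C4 alone. O7 is the inner oxygen of the hydroperoxy group: it is bonded to C1 and to the terminal oxygen, which carries the hydrogen of that group.

What do the reacting atoms make at the saddle point? C4, O6, C1 and O7 form a ring of four atoms there.

What is new in the product? C4 bears the hydroperoxy group through O7, and the methylene end C1 bears the hydroxyl group through O6.

Both barriers are electronic energies in the gas phase, counted from the minimum at the reactant end of the path, on geometries from B3LYP-D3(BJ)/def2-SVP. The barrier of this step: 80.4 kcal/mol at B3LYP-D3(BJ)/def2-SVP; 83.4 kcal/mol at ωB97M-V/def2-TZVP; the move, +3.0 kcal/mol. Among the 127 steps of its class computed alike the median move is +3.4 kcal/mol; between +0.9 kcal/mol and +5.3 kcal/mol lie eight of ten: this step lies inside that span. The barrier at ωB97M-V/def2-TZVP of a next step computed alike is estimated by its barrier at B3LYP-D3(BJ)/def2-SVP with the class's median added, give or take 2.5 kcal/mol: of the steps counted, eight of ten or more bear that out. This step's own two misses: 3.0 kcal/mol with nothing added, 0.4 kcal/mol with the median added (83.8 kcal/mol against 83.4 kcal/mol); the second is within the allowance. This step is itself among the 127 steps counted.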